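I begin with the groups beside each moving bond. First comes `C1CCCC(C1)[C@@H](C(=O)O)NC(=O)c1[n:6][c:2](-[c:5]2[c:4](OC)ccc[c:1]2[O:3]C)[c:7]2c(n1)ccc(c2)Cl`, compound P, where C5-C2 joins a benzene ring to a quinazoline core. Around C5-C2 of compound P, C1 bears a methoxy group, C4 bears a methoxy group, C7 belongs to a fused ring and N6 is bare. Then I take `c1c(ccc(Oc2ccccc2)c1)[C@@H]1c2c([n:12][n:15]([c:11]2[NH:16]C([C@@H](S1)C)=O)-[c:14]1[c:9]([O:8]C)ccc[cH:10]1)C`, compound Q, where N15-C14 joins a benzene ring to a pyrazole ring. Of the four atoms beside the axis of compound Q, C11 belongs to a fused ring, N12 is bare, C9 bears a methoxy group and C10 bears a hydrogen. Last is `[c:21]1(c(F)cc[cH:19][c:24]1-[n:22]1[c:18]2[n:23]ccc(-c3c(ccnc3)C)c2c[n:17]1)OC`, compound R, where N22-C24 joins a benzene ring to the pyrazole half of a pyrazolopyridine. Around N22-C24 of compound R, C21 bears a methoxy group, C19 bears a hydrogen, C18 belongs to a fused ring and N17 is bare.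

Each shows a rotation about the bond that joins two aromatic rings, by way of the flat form. How do the barriers of these three rank? Energies and coordinates were taken from the neural network potential OrbMol v2. I walk each molecule over the top in turn, and I begin with compound P.

At the saddle point C1 of compound P faces N6 and C4 faces C7. At the start the angle between the two ring planes of compound P is about 60°, at the saddle point 12°, at the end about 65°. O3 is bonded to C1, and its methyl group hangs from O3. N6 is a ring nitrogen of the quinazoline core. Where C1 of compound P passes N6, the nearest approach is O3···N6 at 2.44 Å. A turn about O3-C1 of compound P comes with the motion.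

Now I look at compound Q. A lactam ring holding a sulfur atom is fused to the pyrazole ring at C11. The lactam nitrogen is bonded to C11 and carries H16. H10 sits on C10, and O8 is bonded to C9. Going through the plane brings C11 of compound Q past C10 and N12 past C9. At the start the angle between the two ring planes of compound Q is about 50°, at the transition state 3°, at the end about 50°. At the transition state, where C11 of compound Q meets C10, H16···H10 is down to 2.06 Å. At the start H16···O8 of compound Q is 2.1 Å, at the saddle point 5.6 Å, at the end 2.8 Å.

Compound R comes next. Its benzene ring carries a fluorine atom on the carbon beside C21, and H19 sits on C19. N23 is the pyridine nitrogen, bonded to C18. Going through the plane brings C18 of compound R past C19 and N17 past C21. The angle between the two ring planes of compound R goes from about 55° at the start to 4° at the transition state and to about 60° at the end. Where C18 of compound R passes C19, N23···H19 closes to 2.15 Å at the saddle point.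

These geometries and the energies below come from one calculation. The potential stands in for ωB97M-V with def2-TZVPD. Now I turn to the energies. Gas-phase electronic energy is meant, measured from the starting form. I begin with a saddle point 5.3 kcal/mol above the start for compound R. Next I find a climb of 13.4 kcal/mol to the saddle point for compound Q. Then I reach a climb of 24.5 kcal/mol to the saddle point for compound P. A single starting conformer stands behind each barrier. I also check where each path ends. The second minimum of compound R sits 1.6 kcal/mol above the first. Counted from the start, the final form of compound Q is 1.3 kcal/mol higher. The end of compound P lies at 0.0 kcal/mol against the start, which counts as level. I can now answer my question. Ranked by rising barrier: compound R, compound Q, compound P. I add a note on the comparison. The molecules differ in more than the groups beside the axis. I add a note on the paths as well. One transition state was found per molecule, and more may exist.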